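`C[C@]1([N+](=O)[O-])C[C@@:3]2(C)[N:6]=[CH:9][C@@H:1]1[N:7]=[N:4]2`

How far along its path does the saddle point of the step drawn below lie, and where does that place it among the steps of its class?

Start with the groups on and next to the reacting atoms. C3 is a bridgehead carbon without hydrogen: it carries a methyl group and a methylene group, and its other two bonds go to N4 and N6. C1 is the second bridgehead carbon: it carries one hydrogen, and its other three bonds go to N7, C9 and a quaternary carbon. That quaternary carbon bears a methyl group and a nitro group, and its fourth bond goes to the methylene group on C3. C9 carries one hydrogen and is doubly bonded to N6. N4 and N7 carry no group at all and are doubly bonded to each other.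

The reaction as drawn is `C[C@]1([N+](=O)[O-])C[C@@:3]2(C)[N:6]=[CH:9][C@@H:1]1[N:7]=[N:4]2>>C[C@]1([N+](=O)[O-])C[C:3](C)=[N:6][CH:9]=[CH:1]1.[N:7]#[N:4]`. On the right stand `CC1=NC=C[C@@](C)([N+](=O)[O-])C1` and `N#N`.

The step drawn here, read from left to right, is a retro-Diels-Alder loss of dinitrogen from the bicyclic adduct of an azine and an alkene.

The reactant has three bridges of two atoms each between its bridgehead carbons: the pair of doubly bonded nitrogens, the carbon-nitrogen double bond, and the methylene carbon with the quaternary carbon. Two bonds break in this step, C3-N4 and N7-C1. Their loss detaches N4 and N7 from the bicycle as dinitrogen, and the double bond N4-N7 of the reactant stands as a triple bond in that product. In the remaining skeleton, C3-N6 rises to a double bond, C9-N6 drops to a single bond, and C1-C9 rises to a double bond. The organic product is a single ring of six atoms, five carbons and one nitrogen. The methyl group on C3 stays in place, and so do the methyl and nitro groups on the quaternary carbon. C1 and C3 are stereocentres as drawn in the reactant and are none in the product; the quaternary carbon remains one. One molecule goes to two.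

Energies are electronic, at B3LYP-D3(BJ)/def2-SVP in the gas phase, counted from the minimum at the reactant end of the path; how far a bond has come means the share made of its change in Wiberg bond order between the path's two ends. This step's barrier is 7.0 kcal/mol and its reaction energy -36.7 kcal/mol. The saddle point has C3-N4 at 1.80 Å (bond order 0.57) and N7-C1 at 1.85 Å (bond order 0.57). There the two breaking bonds have come 38% of their way on the mean; in its class, 376 steps computed alike, the median is 39% and eight of ten lie between 36% and 42%: this step lies inside that span. These steps split at their median reaction energy, -35.3 kcal/mol: the more downhill half has its saddle points at a median of 38%, the other half at 39%: within a point of each other: in this class the two halves do not part; this step is of the more downhill half. Over 167 classes computed alike the classes' saddle points lie at a median of 26% in the most downhill third of the classes, by their median reaction energies (-107.9 kcal/mol to -35.0 kcal/mol), of 39% in the middle third and of 51% in the third at the uphill end (-7.8 kcal/mol to +38.4 kcal/mol); this step's class, at -35.3 kcal/mol, stands in the first third; for related steps textbooks know this direction, the more downhill the earlier the saddle point, as the Hammond postulate. On a next step of this step's class allow for 3 points to either side of the class's median: eight of ten or more of its steps lie within that.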